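`CCCc1ccc(-[c:3]2[n:5][s:9][c:4](=O)[o:1]2)o1`

Two five-membered rings are joined by a single bond in the reactant: a furan ring with a propyl chain, and a second ring with one nitrogen, one sulfur, one oxygen and two carbons. Going round the second ring, the atoms are C3, N5, S9, C4 and O1. C3 carries the furan ring and has N5 and O1 as its ring neighbours. C4 carries the carbonyl oxygen and has S9 and O1 as its ring neighbours. The carbonyl group therefore stands between the sulfur and the ring oxygen. The propyl chain and the furan ring hold no labelled atom.

The step as drawn is `CCCc1ccc(-[c:3]2[n:5][s:9][c:4](=O)[o:1]2)o1>>CCCc1ccc([C:3]#[N+:5][S-:9])o1.O=[C:4]=[O:1]`.

The step drawn here, read from left to right, is a loss of carbon dioxide from a 1,3,4-oxathiazol-2-one to a nitrile sulfide.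

Reading the two sides against each other, C3-O1 breaks and S9-C4 breaks, so the ring opens at two places and two molecules stand on the right. Each of these bonds ties the pair C4 and O1 to the rest of the ring. C4-O1 rises to a double bond. C3 has three neighbours on the left, N5, O1 and a furan carbon; on the right it has two, N5 and that furan carbon. S9 has N5 and C4 as neighbours on the left and N5 alone on the right. The right side draws a triple bond between C3 and N5, a positive formal charge on N5 and a negative one on S9.

For the numbers from here on, the level is B3LYP-D3(BJ)/def2-SVP in the gas phase and the energies are given in electronic energy, unless something else is named; a barrier is counted from the minimum at the reactant end of the path. Throughout, by bond order is meant the Wiberg bond order in the IAO basis.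

The bonds to watch along the path are C3-O1 and S9-C4: at 4% of the stretch of the path in which the bonds change the electronic energy at B3LYP-D3(BJ)/def2-SVP in the gas phase is 9.7 kcal/mol above the minimum at the reactant end of the path, with C3-O1 at 1.48 Å (bond order 0.93), S9-C4 at 1.86 Å (0.96).

Do C3-O1 and S9-C4 change together or one after the other? Along the path S9-C4 lags behind C3-O1. At which points of the stretch does each of them reach its midpoint? C3-O1 is half changed at 32% of the stretch of the path in which the bonds change, and S9-C4 is half changed at 50% of that stretch.

The path runs in one stage. How high does the transition state stand? The calculation finds a barrier in electronic energy above the minimum at the reactant end of the path at B3LYP-D3(BJ)/def2-SVP in the gas phase that comes to 34.7 kcal/mol. Beside it stands a barrier in electronic energy above the minimum at the reactant end of the path at ωB97M-V/def2-TZVP//B3LYP-D3(BJ)/def2-SVP in the gas phase that comes to 42.1 kcal/mol.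

Where does the transition state lie on the way? The transition state lies at 48% of the stretch of the path in which the bonds change. And how far have the bond changes come there? Judged by how far the bond changes have come at the transition state, 61% on average (under 40% early, over 60% late), the transition state is late; the per cent of the stretch says where it lies on the way, which is another measure.

Which of C3-O1 and S9-C4 has come further at that point? C3-O1 is further along than S9-C4 at the transition state.

Look again at O1 on C3 and at C4 on S9: at 49% of the stretch of the path in which the bonds change the electronic energy at B3LYP-D3(BJ)/def2-SVP in the gas phase is 34.7 kcal/mol above the minimum at the reactant end of the path, with C3-O1 at 2.05 Å (bond order 0.26), S9-C4 at 2.18 Å (0.53).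

The point at 49% of that stretch is not the path's end: its energy stands 26.9 kcal/mol above the minimum at the product end of the path. The calculation gives a 7.8 kcal/mol reaction energy in electronic energy between the minima at the two ends of the path at B3LYP-D3(BJ)/def2-SVP in the gas phase. With the geometries unchanged, a better level, ωB97M-V/def2-TZVP, gives this step a reaction energy of +17.5 kcal/mol.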